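Let us begin with what the forecaster had on the desk: the structures, the list of bonds that change, the level and the medium. What it lacked was any number from the calculation, so no energy, no distance and no bond order. You start from the same place, so look at the reaction as drawn: `COC(=O)C[CH2:9][C:5](=O)[N:7]=[N+:4]=[N-:1]>>COC(=O)C[CH2:9][N:7]=[C:5]=O.[N:4]#[N:1]`.

As drawn, from left to right, this step is a Curtius rearrangement.

Now read the labels with me. C5 is the carbonyl carbon. It is bonded to C9 of the chain on one side and to N7 of the azide on the other. N7 is bonded to N4, and N4 to the terminal N1. The ester group stands at the far end of the chain, away from all of these atoms. On the right of the arrow, C9 is bonded to N7, and N4 and N1 have left as dinitrogen. Which bonds must change, then? C9-N7 forms, C9-C5 breaks and N7-N4 breaks, while C5-N7 rises to a double bond and N4-N1 to a triple bond. That makes two bonds broken and one new bond between heavy atoms, all in the step as drawn.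

What would you guess from this picture? The forecaster pictured one concerted motion, with the alkyl group migrating to N7 as the nitrogen unit departs. It reasoned that a primary carbon like C9 would be a modest migrator. It also thought the remote ester group would slightly disfavour the migration. The forecaster concluded that both points would push the barrier up.

And the geometry at the top of the climb? The forecaster expected N7-N4 to be considerably stretched yet unbroken. It expected C9-N7 to be long and only partly formed. The forecaster reasoned that the release of dinitrogen would make the step strongly exothermic, so the saddle point should not lie late. The forecaster judged that the saddle point would be central, with the breaking and forming bonds each partly advanced.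

Now open the calculation. What kind of path do you get? The path has a single stage, and the climb passes through a structure with a single imaginary frequency of 518i cm-1.

Before any energy, you need the convention. Energies are given in electronic energy at ωB97M-V/def2-TZVP//B3LYP-D3(BJ)/def2-SVP in the gas phase, unless something else is named, and a barrier is counted from the minimum at the reactant end of the path.

How high is the climb? On the geometries optimised at B3LYP-D3(BJ)/def2-SVP, the saddle point's and those of the minima on both sides, the barrier in electronic energy above the minimum at the reactant end of the path in the gas phase comes to 38.0 kcal/mol at B3LYP-D3(BJ)/def2-SVP, 32.2 kcal/mol at M06-2X/6-311+G(d,p), 34.7 kcal/mol at M06-2X/6-31G(d), 34.0 kcal/mol at ωB97X-D/6-311+G(d,p) and 29.7 kcal/mol at ωB97M-V/def2-TZVP. The blind forecast of 30.0 kcal/mol for the barrier in electronic energy above the minimum at the reactant end of the path at ωB97M-V/def2-TZVP//B3LYP-D3(BJ)/def2-SVP in the gas phase was 0.3 kcal/mol too high, which counts as a hit.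

Does a continuum medium matter for that climb? Going from the gas phase to a conductor-like polarizable continuum model of acetonitrile at B3LYP-D3(BJ)/def2-SVP, in electronic energy, lowers the barrier, counted from the reactant at its lowest located minimum, by 1.5 kcal/mol. For the other solvent, going from the gas phase to the SMD (solvation model based on density) continuum model of toluene at B3LYP-D3(BJ)/def2-SVP, in electronic energy, moves the barrier, counted from the reactant at its lowest located minimum, by 0.3 kcal/mol, which counts as about the same.

The step as a whole comes to a -53.4 kcal/mol reaction energy in electronic energy between the minima at the two ends of the path at ωB97M-V/def2-TZVP//B3LYP-D3(BJ)/def2-SVP in the gas phase.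

Turn now to the bonds, and take the new one. Its final value is a C9-N7 distance of 1.44 Å at the product end of the path. The computed geometry at the saddle has a C9-N7 distance of 2.18 Å at the transition state. The forecast of 2.05 Å for C9-N7 was 0.13 Å too short, which counts as a hit.

What about the bond between the two nitrogens? You begin from an N7-N4 distance of 1.24 Å at the reactant end of the path. Next comes an N7-N4 distance of 1.83 Å at the transition state. The forecast of 1.62 Å for N7-N4 was 0.21 Å too short.

The third bond is C9-C5, with a C9-C5 distance of 1.51 Å at the reactant end of the path and a C9-C5 distance of 1.60 Å at the transition state.

Distances alone leave you short of the electronic picture, so we need one more convention. The bond orders are of Wiberg's kind, in the IAO basis and the charges are IAO charges, at B3LYP-D3(BJ)/def2-SVP.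

The optimised structure carries a C9-N7 bond order of 0.17 at the transition state, a C9-C5 bond order of 0.77 and an N7-N4 bond order of 0.44. Beside these stand a C5-N7 bond order of 1.47 and an N4-N1 bond order of 2.89. On the parting nitrogens you have N4 with a charge of 0.36 e at the reactant end of the path, then N4 with a charge of 0.13 e at the transition state. Its neighbour appears as N7 with a charge of -0.32 e at the reactant end of the path, then N7 with a charge of -0.24 e at the transition state.

How far has each bond come? C9-N7 has made 16% of its change in bond order, C9-C5 has made 21% of its change in bond order and N7-N4 has made 69% of its change in bond order. On average the three forming and breaking bonds stand at 36% of their change in bond order, with a synchronicity of 0.52 at the transition state.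

And the motion over the saddle? N7-N4 makes up 74% of the stretching of the three forming and breaking bonds in the imaginary mode, C9-N7 makes up 21% of the stretching of the three forming and breaking bonds in the imaginary mode and C9-C5 makes up 5% of the stretching of the three forming and breaking bonds in the imaginary mode.

So what is the look of the whole structure? The blind forecast that the transition state would be central does not hold: the saddle point is early.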